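A: The bond to make in `CC[C:6]([N-:2][N+:8]#[C:4]C)=[O:5]>>CC[c:6]1[n:2][n:8][c:4](C)[o:5]1` is C4-O5, and the drawing has no bond that must break. The step drawn here, read from left to right, is a ring closure of an N-acyl nitrile imine to a 1,3,4-oxadiazole.

B: What else differs between the two drawings?

A: C6-O5 drops to a single bond. N2-C6 gains double-bond character. C4-N8 is drawn triple on the left and stands in the ring on the right.

B: What sits on those atoms, and what links them?

A: C4 carries a methyl group and C6 an ethyl group. O5 is the carbonyl oxygen, N8 bears the formal plus charge and N2 the formal minus charge. N2 links N8 to C6, so closing C4-O5 makes a ring. The product is a ring of five atoms.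

B: Does the closure of C4-O5 run ahead of the shifts around it, or do they all move at one go? And how far apart are the two atoms at the saddle point?

A: The optimised structure shows C4-O5 at 2.33 Å at the transition state, against C4-O5 at 1.36 Å at the product end of the path. For the bonds themselves, by bond order is meant the Wiberg bond order in the IAO basis, by charge the IAO charge, at B3LYP-D3(BJ)/def2-SVP.

B: How far along is the new bond, then?

A: C4-O5 stands at 15% of its change in bond order at the transition state, with a C4-O5 bond order of 0.20.

B: And the bonds around it?

A: The saddle point has an N2-C6 bond order of 1.23 and a C6-O5 bond order of 1.62, beside a C4-N8 bond order of 2.28.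

B: Where does that put the transition state, and in how many stages do the bonds move?

A: This is an early transition state, and along the path the bonds change in one stage.

B: What do the two atoms of the new bond carry as they approach each other?

A: The calculation has 0.09 e on C4 at the reactant end of the path and -0.48 e on O5. The path then brings 0.18 e on C4 at the transition state and -0.48 e on O5.

B: How high is the barrier, and does the height depend on the method?

A: The level is M06-2X/def2-TZVP//B3LYP-D3(BJ)/def2-SVP in the gas phase and the energies are given in electronic energy, unless something else is named; a barrier is counted from the minimum at the reactant end of the path. Across the methods, keeping the structures of the saddle point and of the minima on both sides as B3LYP-D3(BJ)/def2-SVP gave them, the barrier in electronic energy above the minimum at the reactant end of the path in the gas phase is 6.9 kcal/mol at B3LYP-D3(BJ)/def2-SVP, 5.7 kcal/mol at B3LYP/6-31G(d), 7.5 kcal/mol at M06-2X/6-311+G(d,p), 6.0 kcal/mol at ωB97X-D/6-311+G(d,p) and 8.0 kcal/mol at M06-2X/def2-TZVP.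

B: And with a continuum model around the molecule?

A: Going from the gas phase to the SMD (solvation model based on density) continuum model of acetonitrile at B3LYP-D3(BJ)/def2-SVP, in electronic energy, raises the barrier, counted from the reactant at its lowest located minimum, by 1.2 kcal/mol.

B: Where does the step end?

A: The path ends with a reaction energy in electronic energy between the minima at the two ends of the path at M06-2X/def2-TZVP//B3LYP-D3(BJ)/def2-SVP in the gas phase that comes to -37.4 kcal/mol.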